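We begin with what stays the same: every bond survives the step, and the drawing at the end is the drawing at the start. On the board we put case A, `[c:2]12[c:3]([cH:9]ccc2ccc[cH:8]1)-[c:4]1[n:6](c([nH][n:7]1)=S)/[N:5]=C/c1c(C(O)=O)cccc1`, and beside it case B, `[n:17]1(/[c:13](=N/[H])sn[c:10]1[NH:14]c1c2c(ccc1)cccc2)-[c:12]1[c:15]2c(cc[cH:11]1)cccc2`. The step, each time, is a rotation about the bond between two aromatic rings, through the plane. In both drawings a naphthalene sits on one side of the moving bond, joined through the carbon beside its ring fusion, and a five-membered ring sits on the other side. A neural network potential named OrbMol v2 gave both geometries and energies. The differences begin at the moving bond itself: C4-C3 joins carbon to carbon, while N17-C12 joins a ring nitrogen to carbon. The five-membered rings differ as well: case A has a thione carbon and a ring nitrogen bearing hydrogen, and case B has a ring sulfur.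

Each passage pairs the edges of a five-membered ring with the edges of a naphthalene. What does each pairing cost?

We take case A first. Of the four atoms beside the axis of case A, N6 bears a nitrogen substituent, N7 is bare, C2 belongs to a fused ring and C9 bears a hydrogen. The arm on N6 is an imine, and N5 leads through its carbon to a benzene ring that carries a carboxylic acid group. On the naphthalene, H9 sits on C9, and H8 sits on the ring carbon bonded to C2, in the second ring. In the flat form of case A N6 lines up with C9, and N7 with C2. At the transition state the angle between the two ring planes of case A comes to 2°; it is about 50° at the start and about 55° at the end. At the saddle point the dihedral angle N6-C4-C3-C2 of case A comes to 176°. At the transition state, where N6 of case A meets C9, N5···H9 is down to 2.08 Å. On the edge where N7 of case A faces C2, the closest contact at the transition state is N7···H8 at 2.11 Å. C4-C3 of case A goes from 1.47 Å at the start to 1.48 Å at the saddle point and to 1.47 Å at the end. Barriers count from the starting form, in gas-phase electronic energy. We write down a 4.2 kcal/mol barrier for case A. Each barrier comes from one starting conformer only. End minus start of case A comes to 0.4 kcal/mol, and the two count as level. The potential approximates ωB97M-V in def2-TZVPD.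

Now we turn to the other drawing, where the ring carbons on the axis have given way to a ring nitrogen at N17. Next to the axis of case B, C15 belongs to a fused ring, C11 bears a hydrogen, C10 bears a nitrogen substituent and C13 bears a nitrogen substituent. The arm on C10 is an amino group, N14, carrying a second naphthalene, and the arm on C13 is an imine. H11 sits on C11. At the transition state C10 of case B faces C11 and C13 faces C15. The angle between the two ring planes of case B is about 75° at the start, 8° at the transition state and about 75° at the end. Where C10 of case B passes C11, the nearest approach is N14···H11 at 2.14 Å. The board now gains a saddle point 31.1 kcal/mol above the start for case B. The end minus the start of case B comes to 0.1 kcal/mol, and the two count as level. One way over the top was found for each molecule, and more may exist.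

We set the two energies side by side. From case A to case B the barrier goes up by 26.9 kcal/mol. Beyond the axis, the drawings carry different arms and different five-membered rings. These are different molecules, so a gap in barrier need not come from the axis alone.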